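`C[S@:1](=O)[O:6][CH2:9][C:2](c1ccncc1)=[CH2:7]`

C7-S1 has to form and C9-O6 has to break in `C[S@:1](=O)[O:6][CH2:9][C:2](c1ccncc1)=[CH2:7]>>C[S@@:1](=O)([CH2:7][C:2](c1ccncc1)=[CH2:9])=[O:6]`. The step drawn here, read from left to right, is a [2,3] rearrangement of an allyl sulfinate to an allyl sulfone. The reactant has a sulfur, S1, carrying a methyl group, one doubly bound oxygen and a singly bound oxygen, O6, and S1 is drawn as a stereocentre. O6 links S1 to the methylene carbon C9, which has two hydrogens. C9 sits on C2, and C2 bears a pyridine ring, joined through the ring carbon opposite the nitrogen, and a double bond to the terminal methylene carbon C7. At the saddle point the reacting atoms S1, O6, C9, C2 and C7 form a ring of five atoms. In the product S1 bears C7 and two doubly bound oxygens, one of them O6, which means O6-S1 rises to a double bond. C2-C9 rises to a double bond and C7-C2 drops to a single bond, and C9 is now the terminal methylene carbon. Electronic energies in the gas phase, barriers from the reactant at its lowest located minimum; both levels on geometries from B3LYP-D3(BJ)/def2-SVP. Between B3LYP-D3(BJ)/def2-SVP and B3LYP-D3(BJ)/def2-TZVP this step's barrier moves by -7.1 kcal/mol: from 36.4 kcal/mol to 29.3 kcal/mol. Its class, 38 steps computed alike, has a median of -7.2 kcal/mol for that change, with eight of ten from -7.8 kcal/mol to -6.3 kcal/mol: this step lies inside that span. What carries over to a next step computed alike is the barrier at B3LYP-D3(BJ)/def2-SVP plus the class's median, with an allowance of 0.9 kcal/mol, as an estimate of the barrier at B3LYP-D3(BJ)/def2-TZVP: of the steps counted, eight of ten or more bear that out. With nothing added this step's barriers at B3LYP-D3(BJ)/def2-SVP and at B3LYP-D3(BJ)/def2-TZVP lie 7.1 kcal/mol apart; once the median is added the distance is 0.1 kcal/mol (the sum: 29.2 kcal/mol): within the allowance. This step is not among the 38 steps counted.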